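`N#Cc1ccc([CH:3]=[CH2:6])cc1.C[C:10](=[O:7])[O:8][OH:1]`

C3 carries the aryl ring, whose para position bears the cyano group, and C6 is the terminal methylene end of the vinyl group. In the other molecule O1 is the outer oxygen of the peroxy unit: it holds H1 and is joined through O8 to the acetyl carbon C10, which also bears the carbonyl oxygen O7. The reaction as drawn is `N#Cc1ccc([CH:3]=[CH2:6])cc1.C[C:10](=[O:7])[O:8][OH:1]>>N#Cc1ccc([C@H:3]2[CH2:6][O:1]2)cc1.C[C:10]([OH:7])=[O:8]`. As drawn, from left to right, this step is an epoxidation of an alkene by a peracid (the Prilezhaev reaction). Three bonds form, C6-O1, C3-O1 and H1-O7, and two break, O1-H1 and O1-O8. In the drawing, C6-C3 and C10-O7 each drop to a single bond, while O8-C10 rises to a double bond.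

The forecaster reasoned that the peracid would act as an electrophile at oxygen. It judged that the para cyano group would pull density out of the ring and the vinyl group, which would make this alkene a poorer nucleophile than the parent styrene. It reasoned that peracetic acid would be only moderately reactive and that no solvent would assist the proton transfer. The forecaster expected a barrier above that of the parent styrene on these counts. For the overall change, the forecaster reasoned that a weak oxygen-oxygen bond and a carbon-carbon pi bond would give way to two carbon-oxygen sigma bonds and a strong hydroxyl bond in the acid. It expected the three-membered ring and the lost styrene conjugation to pay back part of that gain.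

Before any energy is quoted, unless the sentence names something else, read every energy as electronic energy at ωB97M-V/def2-TZVP on geometries from B3LYP-D3(BJ)/def2-SVP in the gas phase and every barrier as measured from the separated molecules. The calculation gives a barrier that comes to 26.0 kcal/mol in electronic energy above the separated molecules at ωB97M-V/def2-TZVP//B3LYP-D3(BJ)/def2-SVP in the gas phase. On the height of this saddle point, the blind forecast of 19.0 kcal/mol for the barrier in electronic energy above the separated molecules at ωB97M-V/def2-TZVP//B3LYP-D3(BJ)/def2-SVP in the gas phase was 7.0 kcal/mol too low. Zero-point energy comes next, with a barrier that comes to 25.9 kcal/mol in electronic energy with zero-point energy above the separated molecules at ωB97M-V/def2-TZVP//B3LYP-D3(BJ)/def2-SVP in the gas phase. Enthalpy gives a barrier that comes to 25.9 kcal/mol in enthalpy above the separated molecules at ωB97M-V/def2-TZVP//B3LYP-D3(BJ)/def2-SVP in the gas phase. The free energy of activation is the difference in Gibbs free energy between the saddle point and the starting state, the quantity that enters the rate constant of transition-state theory. The harmonic treatment yields a barrier that comes to 37.1 kcal/mol in free energy (harmonic, 1 atm) above the separated molecules at ωB97M-V/def2-TZVP//B3LYP-D3(BJ)/def2-SVP in the gas phase. The treatment of the low modes brings a barrier that comes to 38.6 kcal/mol in free energy (low modes after Grimme, 1 atm) above the separated molecules at ωB97M-V/def2-TZVP//B3LYP-D3(BJ)/def2-SVP in the gas phase. The molar standard state appears in two further values, a barrier that comes to 35.2 kcal/mol in free energy (harmonic, 1 M) above the separated molecules at ωB97M-V/def2-TZVP//B3LYP-D3(BJ)/def2-SVP in the gas phase and a barrier that comes to 36.7 kcal/mol in free energy (low modes after Grimme, 1 M) above the separated molecules at ωB97M-V/def2-TZVP//B3LYP-D3(BJ)/def2-SVP in the gas phase.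

The starting point of the count is a choice as well. The two partners form a complex at the reactant end of the path, and the same saddle point then stands at a barrier that comes to 30.5 kcal/mol in electronic energy above the complex of the two partners at ωB97M-V/def2-TZVP//B3LYP-D3(BJ)/def2-SVP in the gas phase. From that complex the harmonic free energy shows a barrier that comes to 31.7 kcal/mol in free energy (harmonic, 1 atm) above the complex of the two partners at ωB97M-V/def2-TZVP//B3LYP-D3(BJ)/def2-SVP in the gas phase. Counted from the complex of the two partners the barrier in electronic energy at B3LYP-D3(BJ)/def2-SVP in the gas phase is 6.2 kcal/mol higher than counted from the separated molecules. Keep basis-set superposition in mind: with a double-zeta basis, partners that sit close use each other's basis functions, so the complex and the saddle point both come out a few kcal/mol too low relative to the separated molecules.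

The step closes with a reaction energy that comes to -52.3 kcal/mol in electronic energy between the minima at the two ends of the path at ωB97M-V/def2-TZVP//B3LYP-D3(BJ)/def2-SVP in the gas phase. The geometry method has a reaction energy that comes to -52.7 kcal/mol in electronic energy between the minima at the two ends of the path at B3LYP-D3(BJ)/def2-SVP in the gas phase. The separate molecules show a reaction energy that comes to -48.6 kcal/mol in electronic energy between the separate, relaxed molecules of the two sides at ωB97M-V/def2-TZVP//B3LYP-D3(BJ)/def2-SVP in the gas phase. The blind forecast of -50.0 kcal/mol for the reaction energy in electronic energy between the separate, relaxed molecules of the two sides at ωB97M-V/def2-TZVP//B3LYP-D3(BJ)/def2-SVP in the gas phase was 1.4 kcal/mol too low, which counts as a hit.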